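On the board: `N#C[C@@H:10]1[O:8][CH2:13][CH2:2]1>>[CH2:13]=[CH2:2].N#C[CH:10]=[O:8]` is the first reaction, and `C[O:1][C:11]1=[N:14][CH:3]1C.O=[C:4]=[O:7]>>C[O:1][C:4](=O)[O:7][CH:3](C)[C:11]#[N:14]` is the second reaction. Which of the two stands the higher, the barrier for splitting a cyano-bearing four-membered ring into two small molecules or the barrier for carbon dioxide entering a methoxy-bearing three-membered ring to give an open chain, in electronic energy and in free energy, and how far does the gap between them move from the one kind of energy to the other?

We start on the left of the upper arrow, with a four-membered ring of three carbons and one oxygen. Going round it, C10 is bonded to O8, O8 to C13, C13 to C2, and C2 back to C10. C10 carries the ring's one substituent, a cyano group, along with one hydrogen, and the drawing marks it as a stereocentre. C13 and C2 are plain methylene groups.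

To reach the products, we have to take the ring apart across two opposite sides. C10-C2 breaks and C13-O8 breaks, and these two bonds share no atom. The other two sides of the ring remain. C2-C13 rises to a double bond, and that pair of carbons leaves as ethene. C10-O8 rises to a double bond, and that pair becomes the carbonyl group of an aldehyde, with the hydrogen and the cyano group still on C10. Every bonded pair on the right of the arrow was already a bonded pair in the ring. What is new at the end is two double bonds and two separate molecules, and the stereocentre is gone. The reacting atoms form a ring of four atoms at the transition state.

Now the lower arrow, which has two partners on its left. One is carbon dioxide, with C4 in the middle and O7 as one of its two oxygens. The other is a three-membered ring of C3, C11 and N14, with a double bond between C11 and N14. C11 bears a methoxy group through O1. C3 bears a methyl group and a hydrogen.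

The product is an open chain, and we can read it off atom by atom. From the methyl group of the old methoxy group we come to O1, then C4, which keeps its other oxygen as a carbonyl group, then O7, then C3 with its methyl group and hydrogen, then C11 and N14 as a cyano group. Two bonds form, C4-O1 and C3-O7. Two bonds break, C3-N14 and O1-C11. C4-O7 drops to a single bond. C11-N14 rises to a triple bond. Going round the reacting atoms, O1, C4, O7, C3, N14, C11 and back to O1, we see that they form a ring of six atoms at the transition state. At the end we have a carbonate group and a cyano group that were absent at the start, and the three-membered ring is gone.

Side by side, the two drawings share some features. Both start from a small ring that holds a heteroatom, both end with that ring gone, and both products carry a cyano group. In the upper drawing the cyano group is there from the start, and in the lower one it is made out of the ring. The upper drawing breaks two bonds and makes no new connection between atoms, whereas the lower one breaks two and forms two. One molecule becomes two in the upper drawing, and two molecules become one in the lower. The ring sizes differ too, four atoms against three.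

Counting what stands left of each arrow, we can say that two molecules go into the second reaction, one into the first reaction; in neither is a hydrogen among the atoms whose bonds form or break.

The level is ωB97M-V/def2-TZVP on geometries from B3LYP-D3(BJ)/def2-SVP in the gas phase throughout; the first reaction's barriers are counted from the minimum at the reactant end of the path, the second's from the separated molecules. Temperature 298.15 K; zero-point and thermal terms from a frequency calculation at B3LYP-D3(BJ)/def2-SVP.

The first reaction's barrier in kcal/mol: electronic energy 68.9; with zero-point energy 65.1; enthalpy 65.5; free energy (harmonic, 1 atm) 64.8; free energy (low modes after Grimme, 1 M) 64.7.

From electronic energy to free energy, the second reaction's barrier in kcal/mol reads 54.2 (electronic energy), 53.4 (zero-point energy added), 53.1 (enthalpy), 63.4 (free energy, harmonic, 1 atm), 62.0 (free energy, low modes after Grimme, 1 M).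

At 298.15 K a move of the standard state from 1 atm to 1 M takes 1.9 kcal/mol (RT ln 24.46) off a free-energy barrier where two molecules become one saddle point, as in the second reaction; where one species goes in, as in the first reaction, it changes nothing. What is left of the last step once the standard state is set aside, about -0.2 in the first reaction and about +0.5 kcal/mol in the second, is the low modes' treatment after Grimme.

With the four-membered ring splitting on one side of the board and the three-membered ring taking up carbon dioxide on the other, zero-point energy shifts the first reaction's barrier by -3.8 and the second reaction's by -0.8 kcal/mol; 3.0 kcal/mol lies between the two steps, and the lower one is the first reaction's. Each drawing breaks two bonds on the way to its products, and in electronic energy the first reaction's barrier is the higher by 14.7 kcal/mol, in free energy (low modes after Grimme, 1 M) by 2.7 kcal/mol: the gap has shrunk by 12.0 kcal/mol.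

The four-membered ring ends in ethene and an aldehyde, while the three-membered ring and carbon dioxide end in one open chain.

Counted as the first reaction's barrier less the second's, the gap goes from +14.7 kcal/mol in electronic energy to +2.7 kcal/mol in free energy (low modes after Grimme, 1 M); of this change by -12.0 kcal/mol, zero-point energy gives -3.0, the step to enthalpy +0.7, the step to free energy -11.0 and the last step +1.3 kcal/mol.

No step moves the gap as far as the step to free energy; the step to free energy and the last step pull against each other.

A lone ring enters the first reaction and a ring with carbon dioxide enters the second reaction, and from enthalpy to free energy (harmonic, 1 atm) the second reaction's barrier shifts by +10.3 and the first reaction's by -0.7 kcal/mol; 11.0 kcal/mol lies between the two steps, and the higher one is the second reaction's.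

The cyano-bearing ring goes in alone and is still one structure at its saddle point.

The first reaction: translation 0.0, rotation -0.1, vibrations -0.6 kcal/mol: together the step of -0.7 kcal/mol from enthalpy to free energy (harmonic, 1 atm).

Carbon dioxide and the ring of C3, C11 and N14 are two molecules that become one structure at the saddle point, and the new bonds C4-O1 and C3-O7 join them.

The second reaction's step from enthalpy to free energy (harmonic, 1 atm), +10.3 kcal/mol, by its parts: +10.7 from translation, +3.2 from rotation, -3.6 kcal/mol from vibrations.

Counting whole molecules in each drawing once again, we come to this comparison: translation and rotation, the motion of whole molecules, move the second reaction's barrier by +13.9 and the first reaction's by -0.1 kcal/mol: in the second reaction the vibrations give back a part of what the lost motion costs. Our pair puts carbon dioxide and a ring on one side of the board and a lone ring on the other, and as in 100 of 100 pairs of this kind, the reaction from two molecules has the higher step from enthalpy to free energy.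

Two molecules that move and turn freely become one structure at the saddle point; motions of whole molecules become vibrations, entropy is lost, and at 298.15 K that loss raises the free-energy barrier.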